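`C[N:2]([NH:5]N)[CH2:7][CH:6]=O`

Which bonds have to be made and broken among N2, N5, C6 and C7? Read them off the reaction: `C[N:2]([NH:5]N)[CH2:7][CH:6]=O>>C[N:2]=[CH2:7].N[NH:5][CH:6]=O`. The bonds that change in this step: a carbon-nitrogen bond forms, a carbon-carbon bond breaks, a nitrogen-nitrogen bond breaks and a carbon-nitrogen single bond becomes a double bond; the members of its class, steps that start from one molecule, drawn from a public data set and recomputed here, share this pattern. The class takes in which changing bonds share an atom and leaves out all else in a structure; in size the members go up to 9 non-hydrogen atoms.

What do you start from? The reactant is one open-chain molecule holding a chain of three nitrogen atoms. N2 stands at one end of that chain and has three neighbours: a methyl group, N5 and the methylene carbon C7. N5 is the middle nitrogen, with one hydrogen and the terminal amino group on it. C7 links N2 to C6, and C6 is the carbon of an aldehyde group, with one hydrogen and a double-bonded oxygen. Which atoms make up the ring? At the saddle point the reacting atoms N2, N5, C6 and C7 form a ring of four atoms. And what comes out? C7-C6 breaks and N2-N5 breaks, so one molecule becomes two. In one product, C7-N2 rises to a double bond: N2 now bears the methyl group and C7, and C7 is a methylene end. In the other, N5-C6 is the new bond: N5 now bears C6, its hydrogen and the amino group, and C6 is a formyl carbon.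

Measured from the minimum at the reactant end of the path, the two barriers share one level, B3LYP-D3(BJ)/def2-SVP in the gas phase, which also gave geometries and harmonic frequencies; in this class one molecule passes through the saddle point. The zero-point energy is the vibrational energy left at absolute zero; the saddle point's share less the starting point's is added to the electronic barrier. A correction of -1.2 kcal/mol leads from this step's barrier of 50.1 kcal/mol in electronic energy to 48.9 kcal/mol with zero-point energy. 55 steps of the class are counted: their median correction is -3.0 kcal/mol, and four of five run from -3.9 kcal/mol to -1.9 kcal/mol; this step's correction lies over that range. On a further step of the class take 3.0 kcal/mol off the electronic barrier and keep a margin of 1.1 kcal/mol: that held in at least four of five counted steps. Tried on this step: 50.1 kcal/mol with 3.0 kcal/mol taken off comes to 47.1 kcal/mol; the calculation gives 48.9 kcal/mol: 1.8 kcal/mol off, outside the margin.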